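`CC(=O)/[CH:9]=[N+:3](/C)[O-:1].COC[C:8]#[N:4]`

The ring of atoms in which the bonds change at the saddle point has five members, C9, N3, O1, C8 and N4, and they come from the two molecules of the reaction `CC(=O)/[CH:9]=[N+:3](/C)[O-:1].COC[C:8]#[N:4]>>COC[C:8]1=[N:4][C@@H:9](C(C)=O)[N:3](C)[O:1]1`. The step drawn here, read from left to right, is a 1,3-dipolar cycloaddition of a nitrone to a nitrile.

The nitrone `CC(=O)/[CH:9]=[N+:3](/C)[O-:1]` carries three of these atoms in one chain: C9 is doubly bonded to N3, and N3 is singly bonded to O1. N3 bears a formal positive charge and a methyl group, while O1 bears a formal negative charge and no other substituent. C9 bears one hydrogen and an acetyl group, attached through the carbonyl carbon. None of the bonds of the acetyl group stands among those that change. The nitrile `COC[C:8]#[N:4]` is methoxyacetonitrile, and it brings the remaining two atoms. C8 and N4 are joined by a triple bond. N4 is terminal and bears no substituent and no formal charge, and C8 carries a methoxymethyl group through its methylene carbon. Neither molecule contains a ring as drawn.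

Two bonds form, both between the two molecules. C9-N4 joins the carbon end of the nitrone to the nitrogen of the nitrile, and O1-C8 joins the oxygen end of the nitrone to the carbon of the nitrile. In the same step, C9-N3 drops to a single bond and N4-C8 drops to a double bond. The product `COC[C:8]1=[N:4][C@@H:9](C(C)=O)[N:3](C)[O:1]1` contains a new ring closed by C9-N4 and O1-C8. In it, C9 is a stereocentre bearing hydrogen, the acetyl group, N3 and N4, and the formal charges on N3 and O1 are gone.

B3LYP-D3(BJ)/def2-SVP for energies, geometries and harmonic frequencies alike, ideal gases at 298.15 K and 1 atm each; in this class two molecules meet at the saddle point, and barriers count from the separated molecules. A Gibbs free energy of activation adds to the electronic barrier the changes in zero-point energy, thermal enthalpy and, times minus the temperature, entropy. A correction of +13.8 kcal/mol leads from 11.2 kcal/mol in electronic energy to 25.0 kcal/mol in free energy. Two molecules become one unit at the saddle point, so free motion turns into vibration: the entropy term alone comes to +13.3 kcal/mol. 49 reactions counted for the class: a median correction of +14.1 kcal/mol, four in five between +13.5 kcal/mol and +14.8 kcal/mol; here it lies inside that range. Adding 14.1 kcal/mol to the electronic barrier of each of these reactions gave the one in free energy to within 0.7 kcal/mol in at least four cases in five: the margin to keep. Here: 11.2 kcal/mol plus 14.1 kcal/mol makes 25.3 kcal/mol, against 25.0 kcal/mol computed: 0.3 kcal/mol apart, inside the margin.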